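The reactant side as drawn is an open chain: a methyl-capped carbon-carbon double bond whose inner carbon bears an amino group and is joined to a stereocentre that holds a hydroxyl group and a formyl group.

`C/[CH:6]=[C:2](\N)[C@@H:5](O)[CH:8]=O>>C[C@@H:6]([CH:8]=O)/[C:2](N)=[CH:5]\O`

The formyl group changes its place along the chain: C5-C8 breaks and C8-C6 forms, and the reacting atoms make a ring of four atoms at the transition state.

In the order reactant end of the path, transition state, product end, the bonds that change have these Wiberg orders (IAO basis, at B3LYP-D3(BJ)/def2-SVP): C8-C6 0.02, 0.65, 0.98; C5-C8 0.95, 0.66, 0.02; C5-C2 0.95, 1.06, 1.71; C2-C6 1.77, 1.14, 0.96.

C8 is the formyl carbon, C5 the hydroxyl-bearing carbon that it leaves, and C6 the methyl-bearing alkene carbon that receives it; for this pair of bonds the calculation finds that of the bonds that form or break, C8-C6, which forms, has come furthest at the transition state, 66% of its change in bond order, and C5-C8, which breaks, least, 32%.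

The synchronicity at the transition state is 0.65: it is counted only over the bonds that form or break (C8-C6 and C5-C8), not over those that only change their order, and 1 would mean that all of them have gone through the same share of their change in bond order.

The IAO charges on the labelled atoms, at B3LYP-D3(BJ)/def2-SVP, in e, again at the reactant end of the path, the transition state and the product end: C8 0.25, 0.18, 0.27; C5 0.06, 0.02, 0.02; C2 0.08, 0.21, 0.02; C6 -0.21, -0.19, -0.15.

C2 is the carbon that bears the amino group, and it stands between C5 and C6 in the chain; at the transition state C2 is more positive than at the reactant end of the path, by 0.13 e, and than at the product end, by 0.19 e.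

The Wiberg orders of an atom's own changing bonds, summed at the reactant end of the path, then at the transition state, then at the product end: C2 (C5-C2 and C2-C6): 2.72, 2.20, 2.67, with its lowest value at the transition state.

Where a labelled carbon or hydrogen atom with two or more changing bonds is more positive at the transition state than at either end of the path, the sum of these bonds' orders is lowest at the transition state, by 0.10 or more against both ends, in 84 of every 100 such atoms in the steps computed for this set as this one was, neither lowest nor highest by that much in 15, and highest in 1; C2 belongs to the 84 with the lowest sum at the transition state.

For the passage of the formyl group across the four-membered ring, the computed path has a 43.4 kcal/mol barrier in electronic energy above the minimum at the reactant end of the path at ωB97M-V/def2-TZVP//B3LYP-D3(BJ)/def2-SVP in the gas phase.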